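Notes to self, reading the drawing. `FC(F)(F)[C:6]#[N+:4][O-:7]` has a trifluoromethyl group on C6, and C6 is triple-bonded to N4, which carries the formal plus charge and holds O7, the atom with the formal minus charge. `CCS(=O)(=O)[C:9]#[N:3]` has an ethylsulfonyl group on C9: the sulfur sits directly on C9, and C9 is triple-bonded to N3, a terminal nitrogen. Neither molecule has a hydrogen on any reacting atom; the only hydrogens are in the ethyl group. The whole step as drawn: `FC(F)(F)[C:6]#[N+:4][O-:7].CCS(=O)(=O)[C:9]#[N:3]>>CCS(=O)(=O)[c:9]1[o:7][n:4][c:6](C(F)(F)F)[n:3]1`. The step drawn here, read from left to right, is a 1,3-dipolar cycloaddition of a nitrile oxide to a nitrile.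

The three-atom unit runs C6, N4, O7, with N4 between the two ends. The other partner brings its two triple-bond atoms, C9 and N3. The labels give the pairing: the carbon end of the first molecule meets the nitrogen of the second, and the oxygen end meets the carbon that holds the sulfonyl group. Two bonds form, C6-N3 and O7-C9. Nothing breaks, and every atom of both reactants is in the product. At the saddle point the reacting atoms form a ring of five atoms.

What is new in the product is a closed, neutral ring in which C6 is bonded to N4 and N3, and C9 to N3 and O7. O7 now has two ring neighbours, N4 and C9, and the formal charges on N4 and O7 are gone. C6 keeps the trifluoromethyl group as its substituent and C9 keeps the ethylsulfonyl group.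

The geometries come from B3LYP-D3(BJ)/def2-SVP; the barriers, electronic energies in the gas phase, count from the separated molecules. This step's barrier is 14.1 kcal/mol at M06-2X/def2-TZVP and 11.5 kcal/mol at ωB97M-V/def2-TZVP: it moves by -2.6 kcal/mol. Among the 56 steps of its class computed alike the median move is -2.9 kcal/mol; between -3.3 kcal/mol and -2.1 kcal/mol lie eight of ten: this step lies inside that span. A next step of this class computed alike: its barrier at M06-2X/def2-TZVP plus the class's median, give or take 0.8 kcal/mol, is what to expect at ωB97M-V/def2-TZVP: it held in eight of ten or more of these steps. For this step too the sum came within the allowance: 11.2 kcal/mol, 0.3 kcal/mol from its barrier at ωB97M-V/def2-TZVP; with nothing added the two barriers lie 2.6 kcal/mol apart; this step is one of the 56 steps counted.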